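`COC(=O)[C:4]#[N+:2][O-:6].FC(F)(F)Oc1ccc([C:9]#[N:7])cc1`

The ring in which the bonds change holds five atoms at the saddle point, C4, N2, O6, C9 and N7, and these atoms belong to the two molecules of the reaction `COC(=O)[C:4]#[N+:2][O-:6].FC(F)(F)Oc1ccc([C:9]#[N:7])cc1>>COC(=O)[c:4]1[n:2][o:6][c:9](-c2ccc(OC(F)(F)F)cc2)[n:7]1`. As drawn, from left to right, this step is a 1,3-dipolar cycloaddition of a nitrile oxide to a cyano group. In `COC(=O)[C:4]#[N+:2][O-:6]`, the reacting atoms form the chain C4, N2 and O6: C4 is triply bonded to N2, and N2 is singly bonded to O6. N2 carries a formal positive charge and O6 a formal negative charge. C4 also bears a methyl ester group, attached through its carbonyl carbon. In `[N:7]#[C:9]c1ccc(OC(F)(F)F)cc1`, the reacting atoms are those of the cyano group, with C9 triply bonded to N7. C9 stands on a benzene ring, and the para position of that ring bears a trifluoromethoxy group, attached through its oxygen. Two bonds form between the molecules: C4-N7 forms between the nitrile oxide carbon and the cyano nitrogen, and O6-C9 forms between the nitrile oxide oxygen and the cyano carbon. In a drawing of the product with localised bonds, C4-N2 drops to a double bond and N7-C9 drops to a double bond. The product, `COC(=O)[c:4]1[n:2][o:6][c:9](-c2ccc(OC(F)(F)F)cc2)[n:7]1`, has a new five-membered ring of two carbons, two nitrogens and one oxygen, with no formal charges; in it, C4 bears the methyl ester group and C9 bears the substituted benzene ring. The two barriers told here count from the separated molecules; in this class two molecules meet at the saddle point; all at B3LYP-D3(BJ)/def2-SVP in the gas phase, the geometries and harmonic frequencies too. The energy that vibrations keep at absolute zero, the zero-point energy, differs between starting point and saddle point: that difference is added to the electronic barrier. A correction of +0.2 kcal/mol leads from this step's barrier of 10.0 kcal/mol in electronic energy to 10.2 kcal/mol with zero-point energy. A median correction of +0.7 kcal/mol comes from 67 counted steps of the class; the range +0.4 kcal/mol to +1.2 kcal/mol covers four of five; the step told here lies under that range. The rule to carry over: electronic barrier plus 0.7 kcal/mol gives the barrier with zero-point energy, within 0.5 kcal/mol for at least four in five counted steps. For this step the sum is 10.7 kcal/mol, the computed barrier 10.2 kcal/mol: a gap of 0.5 kcal/mol, inside the margin; the margin is the longer of that range's two sides from the median, so a step beyond the end nearer the median can still lie inside it.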